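The diene `Cl[C:6]1=[CH:5]C[CH:7]=[CH:3]1` is a five-membered ring with a chlorine on C6. C6 stands next to C5, one end of the diene; C7 is the other end, and a ring methylene group links C5 and C7. The partner `C1CC([CH:8]=[O:9])C1` is an aldehyde with a cyclobutyl group on C8, the carbon of the C8-O9 double bond. The step as drawn is `Cl[C:6]1=[CH:5]C[CH:7]=[CH:3]1.C1CC([CH:8]=[O:9])C1>>Cl[C:6]1=[CH:3][C@@H:7]2C[C@H:5]1[C@H:8](C1CCC1)[O:9]2`. The step drawn here, read from left to right, is a hetero-Diels-Alder reaction of a diene with a heterodienophile.

Two bonds form: C5-C8 and C7-O9. C6-C3 rises to a double bond. C5-C6 drops to a single bond, C3-C7 drops to a single bond and C8-O9 drops to a single bond.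

The saddle point and the minima on both sides were optimised at B3LYP-D3(BJ)/def2-SVP in the gas phase. At the saddle point the reacting atoms form a ring of six atoms, and the shape is endo, with the cyclobutyl group as reference group. How high is the barrier to reach this structure? Energies are given in electronic energy at B3LYP-D3(BJ)/def2-SVP in the gas phase and a barrier is counted from the separated molecules, unless something else is named. The calculation arrives at a barrier of 14.0 kcal/mol at B3LYP-D3(BJ)/def2-SVP in the gas phase, in electronic energy, above the separated molecules.

What comes out when the basis set alone is exchanged? A single point on those structures yields a barrier of 14.3 kcal/mol at B3LYP-D3(BJ)/6-31G(d)//B3LYP-D3(BJ)/def2-SVP in the gas phase, in electronic energy, above the separated molecules.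

And with other functionals? One further single point brings a barrier of 14.6 kcal/mol at PBE0-D3(BJ)/def2-TZVP//B3LYP-D3(BJ)/def2-SVP in the gas phase, in electronic energy, above the separated molecules. The remaining level in the series arrives at a barrier of 20.9 kcal/mol at ωB97X-D/def2-TZVP//B3LYP-D3(BJ)/def2-SVP in the gas phase, in electronic energy, above the separated molecules.

Where does the product stand at each of these levels? The level of the geometry itself yields a -11.7 kcal/mol reaction energy at B3LYP-D3(BJ)/def2-SVP in the gas phase, in electronic energy, between the separate, relaxed molecules of the two sides. The single point with the other basis set carries a -11.7 kcal/mol reaction energy at B3LYP-D3(BJ)/6-31G(d)//B3LYP-D3(BJ)/def2-SVP in the gas phase, in electronic energy, between the separate, relaxed molecules of the two sides. The next functional brings a -14.8 kcal/mol reaction energy at PBE0-D3(BJ)/def2-TZVP//B3LYP-D3(BJ)/def2-SVP in the gas phase, in electronic energy, between the separate, relaxed molecules of the two sides. The remaining level comes out with a -10.2 kcal/mol reaction energy at ωB97X-D/def2-TZVP//B3LYP-D3(BJ)/def2-SVP in the gas phase, in electronic energy, between the separate, relaxed molecules of the two sides.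

How far does each barrier stand from the value at the level of the geometry? Taking the basis set first, from B3LYP-D3(BJ)/def2-SVP to B3LYP-D3(BJ)/6-31G(d)//B3LYP-D3(BJ)/def2-SVP the barrier, counted from the separated molecules, moves by 0.3 kcal/mol: the two values count as about the same; both barriers are in electronic energy in the gas phase. For the next functional, from B3LYP-D3(BJ)/def2-SVP to PBE0-D3(BJ)/def2-TZVP//B3LYP-D3(BJ)/def2-SVP the barrier, counted from the separated molecules, moves by 0.6 kcal/mol: the two values count as about the same; both barriers are in electronic energy in the gas phase. For the remaining level, from B3LYP-D3(BJ)/def2-SVP to ωB97X-D/def2-TZVP//B3LYP-D3(BJ)/def2-SVP the barrier, counted from the separated molecules, rises by 6.9 kcal/mol; both barriers are in electronic energy in the gas phase.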